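How do these two reactions compare from their reactants to their saddle points?

The first reaction is drawn as `C=C(C)[C:8](C[CH2:13][OH:5])=[O:11]>>C=C(C)[CH:8](C[CH:13]=[O:5])[OH:11]`, and the second reaction as `O[NH:14][C:4](=[O:7])[CH:2]=[CH2:3]>>O[NH:14][CH2:3][CH:2]=[C:4]=[O:7]`.

Take the first reaction. The starting structure is a ketone: C8 carries the carbonyl oxygen O11, an isopropenyl group on one side and a two-carbon chain on the other. That chain runs through a methylene group to C13, which bears the hydroxyl oxygen O5. H5 sits on O5, and H13 is one of the hydrogens on C13. The chain therefore ends in a primary alcohol. Two bonds break, C13-H13 and O5-H5. Two bonds form, C8-H13 and O11-H5. Read as movements, H13 passes from C13 to C8, and H5 passes from O5 to O11. C13-O5 rises to a double bond, and C8-O11 drops to a single bond. At the saddle point the atoms C8, H13, C13, O5, H5 and O11 form a ring of six atoms. The isopropenyl group and the methylene group between C8 and C13 appear unchanged on both sides of the arrow. What was a ketone with a primary alcohol at the chain end has become a secondary alcohol with an aldehyde at the chain end, and both migrating hydrogens start on the alcohol group.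

Each barrier is counted from the minimum at the reactant end of the path; all stand at ωB97M-V/def2-TZVP on geometries from B3LYP-D3(BJ)/def2-SVP in the gas phase. A frequency calculation at B3LYP-D3(BJ)/def2-SVP gives the zero-point and thermal terms; the temperature is 298.15 K. For the first reaction, in kcal/mol: 59.8 in electronic energy, 54.9 with zero-point energy, 54.2 as an enthalpy, 56.0 as a free energy (harmonic, 1 atm), 55.6 as a free energy (low modes after Grimme, 1 M).

Now the second reaction. Its starting structure is an amide of acrylic acid whose nitrogen, N14, carries a hydroxyl group and a hydrogen. C4 is the carbonyl carbon, with O7 on it. C2 and C3 make up the vinyl group attached to C4, and C3 is the terminal carbon of that group. Here a nitrogen migrates along the carbon chain: N14 leaves C4 and attaches to C3, at the other end of the vinyl group. One bond breaks, N14-C4, and one bond forms, N14-C3. C2-C3 drops to a single bond, and C4-C2 rises to a double bond. At the saddle point four of the five named atoms form a ring, namely N14, C4, C2 and C3, with O7 outside it. In the product C4 stands between C2 and O7 with a double bond to each. The product is a ketene. N14 hangs on C3 with its hydroxyl group and its hydrogen still in place. The hydrogens on C2, C3, N14 and the hydroxyl oxygen keep their places from one side of the arrow to the other.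

The second reaction's barrier in kcal/mol: electronic energy 58.5; with zero-point energy 57.3; enthalpy 56.7; free energy (harmonic, 1 atm) 57.9; free energy (low modes after Grimme, 1 M) 57.8.

Moving the standard state from 1 atm to 1 M leaves both free-energy barriers as they are: in each reaction one species goes in and one saddle point comes out. What is left of the last step once the standard state is set aside, -0.4 in the first reaction and -0.1 kcal/mol in the second, is the low modes' treatment after Grimme.

Both starting structures carry a carbonyl group joined directly to a carbon-carbon double bond. In the first reaction that double bond appears unchanged in the product, whereas in the second reaction it is the bond that drops to a single bond. Both products still hold a carbon-oxygen double bond, in an aldehyde on one side and in a ketene on the other. The first reaction contains carbon, hydrogen and oxygen alone, and the second reaction adds a nitrogen, which is the atom that migrates. The ring at the saddle point has six atoms in the first reaction and four in the second reaction. Look at the atoms at the ends of the changing bonds in the two drawings: one or more of the bonds that form or break in the first reaction end at a hydrogen atom, in the second reaction none does; both start from one molecule and end as one; the two are paired because their electronic barriers lie within 5.0 kcal/mol, their heavy atoms within three, they share no molecule and are not of one class.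

The first reaction's barrier is the higher by 1.3 kcal/mol in electronic energy and the lower by 2.2 kcal/mol in free energy (low modes after Grimme, 1 M): the two have changed places.

Zero-point energy gives -3.7, the step to enthalpy -0.1, the step to free energy +0.6 and the last step -0.3 kcal/mol to the first reaction's barrier less the second's; a plus raises the first reaction's barrier against the second's.

The largest of the four parts is that of zero-point energy; in 74 of every 100 pairs of this kind (a hydrogen at the changing bonds in one reaction alone; both from one molecule to one) chosen as this one is, computed alike, in which one step leads at all, the same step leads; the parts of zero-point energy and of the step to free energy have opposite signs.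

Adding zero-point energy moves the first reaction's barrier by -4.9 and the second reaction's by -1.2 kcal/mol: the first reaction's step is the lower.

C13-H13 sits at the chain end of the alcohol, on the carbon that bears O5.

Before anything changes the first reaction has ten bonds to hydrogen as drawn, the second five.

Above 2,500 cm-1 the first reaction has ten modes in the reactant and eight at the saddle point, the second five and five; in both the first count equals the number of bonds to hydrogen atoms; in the first reaction two bonds to hydrogen break, C13-H13 and O5-H5, and two such modes are missing at the saddle point; in the second reaction none breaks and none is missing.

The first reaction's zero-point step has -9.6 from the modes above 2,500 cm-1 and +4.7 kcal/mol from all other modes together, the second's -0.9 and -0.3 kcal/mol: the part of the modes above 2,500 cm-1 is the lower in the first reaction.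

As in 79 of 100 pairs of this kind, the reaction with a hydrogen among the atoms whose bonds form or break has the lower zero-point step; this share is counted over all pairs of the kind, and asks only which zero-point step is the lower.

The modes above 2,500 cm-1 are the stretches of the bonds to hydrogen; in the first reaction the two bonds to hydrogen that break have no such stretch at the saddle point, and these stretches' zero-point energy comes off the barrier; of the gap of 8.7 kcal/mol that the modes above 2,500 cm-1 put between the two zero-point steps, all other modes together close 5.0 kcal/mol again.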